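`C/[N:5]=[C:7](C)/[CH:9]=[C:8](/c1ccc(Br)cc1)[CH3:4]`

Two bonds are at stake in the drawing: H4-N5 has to form and H4-C4 has to break. The reaction as drawn is `C/[N:5]=[C:7](C)/[CH:9]=[C:8](/c1ccc(Br)cc1)[CH3:4]>>C[NH:5]/[C:7](C)=[CH:9]\[C:8](c1ccc(Br)cc1)=[CH2:4]`.

The step drawn here, read from left to right, is a [1,5] sigmatropic shift of hydrogen from a methyl group, cis to the imine carbon and facing the lone pair of nitrogen, to the nitrogen of a 1-azadiene, giving a dienamine.

Read the reactant along its chain. C4 is a methyl carbon that holds H4 and two further hydrogens, and it is joined to C8. C8 carries a bromophenyl ring, with the bromine para to the link, and it is double-bonded to C9. C9 holds one hydrogen and is joined to C7, which carries a methyl group and is double-bonded to N5. N5 carries a methyl group of its own. So H4 has to pass from one end of a five-atom chain, C4, C8, C9, C7, N5, to the other.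

The drawn product shows what the rest of the chain has to do. C4-C8 rises to a double bond, C9-C7 rises to a double bond, C8-C9 drops to a single bond and C7-N5 drops to a single bond. C4 ends as a terminal methylene carbon, and N5 ends as an amine nitrogen holding the former H4.

Following this along the path takes two conventions. Energies are given in electronic energy at B3LYP-D3(BJ)/def2-SVP in the gas phase and a barrier is counted from the minimum at the reactant end of the path, unless something else is named. By bond order is meant the Wiberg bond order in the IAO basis. Along the path the bonds change in one stage.

Where on that path does the transition state lie? The transition state lies at 43% of the stretch of the path in which the bonds change.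

The atoms to look at there are H4 and its two neighbours, N5 and C4: 43% of the way along the stretch of the path in which the bonds change, the electronic energy at B3LYP-D3(BJ)/def2-SVP in the gas phase lies 21.4 kcal/mol above the minimum at the reactant end of the path; H4-N5 measures 1.32 Å (bond order 0.44), H4-C4 measures 1.38 Å (0.45).

What share of their change in bond order have H4-N5 and H4-C4 made at this transition state? The two forming and breaking bonds have made 50% of their change in bond order at the transition state, on average: by that measure (under 40% early, over 60% late) it is central; where it lies on the way, in per cent of the stretch, is another measure.

And how high is this saddle point? The calculation gives the step a barrier of 21.4 kcal/mol at B3LYP-D3(BJ)/def2-SVP in the gas phase, in electronic energy, above the minimum at the reactant end of the path. Beside it stands a barrier of 25.5 kcal/mol at ωB97M-V/def2-TZVP//B3LYP-D3(BJ)/def2-SVP in the gas phase, in electronic energy, above the minimum at the reactant end of the path.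

Where does H4 stand toward the close of the stretch, with N5 and C4 still the atoms to read? 95% of the way along the stretch of the path in which the bonds change, the electronic energy at B3LYP-D3(BJ)/def2-SVP in the gas phase lies 6.4 kcal/mol above the minimum at the reactant end of the path; H4-N5 measures 1.02 Å (bond order 0.82), H4-C4 measures 1.90 Å (0.06). The path goes on beyond the point at 95% of that stretch: the energy there is still 6.1 kcal/mol above the minimum at the product end of the path. The step comes out with a reaction energy of 0.3 kcal/mol at B3LYP-D3(BJ)/def2-SVP in the gas phase, in electronic energy, between the minima at the two ends of the path.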